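In `CC[N+:2](=[CH2:8])[O-:4]` the methylene carbon C8 is doubly bonded to N2, which carries an ethyl group and the formally negative O4. In `O=C(C(F)(F)F)[CH:6]=[CH2:7]` the terminal methylene C7 is doubly bonded to C6, and C6 bears the trifluoroacetyl group. Two new bonds, C8-C7 and O4-C6, join the partners, and the result is the ring `CC[N:2]1[CH2:8][CH2:7][C@H:6](C(=O)C(F)(F)F)[O:4]1`, with the trifluoroacetyl group on the carbon next to O4. The reacting atoms form a ring of five atoms at the exo transition state, where the carbonyl of the trifluoroacetyl group is s-cis to the reacting C6-C7 double bond.

The forecaster reasoned that the trifluoroacetyl group should bring the empty orbital of the alkene close to the filled orbital of its partner. It reasoned that lost translational freedom would count in free energy alone, so that the electronic barrier should stay small. For the reaction energy the forecaster argued that trading two pi bonds for two sigma bonds should release much energy, and it thought that the lost conjugation of ketone and alkene would take some of this back.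

A convention comes before any energy: unless something else is named, an energy here is an electronic energy at ωB97M-V/def2-TZVP on geometries from B3LYP-D3(BJ)/def2-SVP in the gas phase, and a barrier is counted from the separated molecules. For the saddle point the calculation finds a 4.5 kcal/mol barrier in electronic energy above the separated molecules at ωB97M-V/def2-TZVP//B3LYP-D3(BJ)/def2-SVP in the gas phase. The blind forecast of 9.0 kcal/mol for the barrier in electronic energy above the separated molecules at ωB97M-V/def2-TZVP//B3LYP-D3(BJ)/def2-SVP in the gas phase lies 4.5 kcal/mol over the calculated value. On the product side stands a reaction energy in electronic energy between the separate, relaxed molecules of the two sides at ωB97M-V/def2-TZVP//B3LYP-D3(BJ)/def2-SVP in the gas phase that comes to -32.2 kcal/mol. As to that quantity, the blind forecast of -28.0 kcal/mol for the reaction energy in electronic energy between the separate, relaxed molecules of the two sides at ωB97M-V/def2-TZVP//B3LYP-D3(BJ)/def2-SVP in the gas phase lies 4.2 kcal/mol over the calculated value.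

The same saddle point carries other numbers in other kinds of energy. With zero-point energy it is a 6.1 kcal/mol barrier in electronic energy with zero-point energy above the separated molecules at ωB97M-V/def2-TZVP//B3LYP-D3(BJ)/def2-SVP in the gas phase. The enthalpy of activation is the difference in heat content between transition state and starting point, thermal energy included. Here it amounts to a 5.5 kcal/mol barrier in enthalpy above the separated molecules at ωB97M-V/def2-TZVP//B3LYP-D3(BJ)/def2-SVP in the gas phase. The free energy comes next, as a 17.9 kcal/mol barrier in free energy (harmonic, 1 atm) above the separated molecules at ωB97M-V/def2-TZVP//B3LYP-D3(BJ)/def2-SVP in the gas phase. Treating the low modes differently yields a 19.2 kcal/mol barrier in free energy (low modes after Grimme, 1 atm) above the separated molecules at ωB97M-V/def2-TZVP//B3LYP-D3(BJ)/def2-SVP in the gas phase. A change of the standard state alone leaves a 16.0 kcal/mol barrier in free energy (harmonic, 1 M) above the separated molecules at ωB97M-V/def2-TZVP//B3LYP-D3(BJ)/def2-SVP in the gas phase.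

From where the count starts is the remaining question. With the second starting point the step has a 14.1 kcal/mol barrier in electronic energy above the complex of the two partners at ωB97M-V/def2-TZVP//B3LYP-D3(BJ)/def2-SVP in the gas phase.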